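Notes to self on the carbon shift in `[H]/N=[CH:6]\[C:5](=[C:4](/O)C(=O)O)[NH2:9]>>[H]/N=[CH:6]\[C:4](O)(C(=O)O)[C-:5]=[NH2+:9]`. What the forecaster could see: the two drawn structures, the list of bonds that change, and the level and medium of the calculation. What it could not see: any energy, any distance, any bond order.

Reading the drawing myself. In `[H]/N=[CH:6]\[C:5](=[C:4](/O)C(=O)O)[NH2:9]`, C5 carries the amino nitrogen N9 and the imine carbon C6, and it is doubly bonded to C4. C4 carries a hydroxyl group and a carboxylic acid group. In `[H]/N=[CH:6]\[C:4](O)(C(=O)O)[C-:5]=[NH2+:9]`, C6 sits on C4 and is gone from C5. So C4-C6 forms and C5-C6 breaks, and the three carbons C4, C5 and C6 make up a ring of three atoms at the transition state. As drawn, C4-C5 drops to a single bond and C5-N9 rises to a double bond. C5 ends with a formal negative charge and N9 with a formal positive one, while C4 ends with four single bonds.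

Now the forecast, in short. The forecaster pictured C4 as the nucleophilic end of the enamine double bond and C6 as an electrophilic imine carbon. It reasoned that C4 would reach over to C6 while C6 was still attached to C5, so that the system would pass through a bridged arrangement of the three carbons. The electrons of the old bond were expected to stay on C5, and the lone pair on N9 was expected to fold into a carbon-nitrogen double bond. The forecaster judged that a charge-separated product without the conjugation of enamine and imine should lie well above the reactant. From that it inferred that the transition state should look like the product, with the new bond already fairly short and the old bond stretched well beyond a normal single bond. In a bridged geometry the two distances should be comparable, it thought, with the breaking bond expected to be somewhat the longer. For the barrier, the forecaster argued that a carbon shift with no strong driving force and a high-energy product should cost a great deal, well above what pericyclic reactions would need.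

On to the calculation, geometry to start with. For the forming bond the saddle point has a C4-C6 distance of 1.83 Å at the transition state, against a C4-C6 distance of 1.55 Å at the product end of the path. On this distance: the blind forecast of 1.90 Å for C4-C6 at the transition state is 0.07 Å longer than the calculated value and counts as a hit. The breaking bond starts from a C5-C6 distance of 1.49 Å at the reactant end of the path, and the calculation gives a C5-C6 distance of 1.79 Å at the transition state. On this distance: the forecast of 2.05 Å for C5-C6 is 0.26 Å longer than the calculated value. Side by side, C4-C6 at the transition state, 1.83 Å, is longer than C5-C6, 1.79 Å.

Next question: how far along is the saddle point? A convention for my later self: by bond order is meant the Wiberg bond order in the IAO basis, by charge the IAO charge, at B3LYP-D3(BJ)/def2-SVP. The calculation gives a C4-C6 bond order of 0.49 at the transition state and a C5-C6 bond order of 0.54. The two bonds that only change order show a C5-N9 bond order of 1.36 and a C4-C5 bond order of 1.23. Counted as progress, C4-C6 has made 53% of its change in bond order, and C5-C6 has made 49% of its change in bond order. As an average, the two forming and breaking bonds have made 51% of their change in bond order on average. On the position of the saddle point: the blind forecast that the transition state would be late does not hold: this is a central transition state. About the course of the path, the path has a single stage.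

Charges, each beside its reactant value. C5 goes from a charge of 0.10 e on C5 at the reactant end of the path to a charge of -0.15 e on C5 at the transition state. C4 goes from a charge of 0.01 e on C4 at the reactant end of the path to a charge of 0.13 e on C4 at the transition state.

Finally the energies. Convention: barriers are counted from the minimum at the reactant end of the path; unless something else is named they are given in electronic energy, in the gas phase, at M06-2X/def2-TZVP//B3LYP-D3(BJ)/def2-SVP. For the step from end to end the calculation gives a 33.5 kcal/mol reaction energy in electronic energy between the minima at the two ends of the path at M06-2X/def2-TZVP//B3LYP-D3(BJ)/def2-SVP in the gas phase. For the climb it gives a barrier of 60.7 kcal/mol in electronic energy above the minimum at the reactant end of the path at M06-2X/def2-TZVP//B3LYP-D3(BJ)/def2-SVP in the gas phase. On the barrier: the blind forecast of 50.0 kcal/mol for the barrier in electronic energy above the minimum at the reactant end of the path at M06-2X/def2-TZVP//B3LYP-D3(BJ)/def2-SVP in the gas phase lies 10.7 kcal/mol under the calculated value.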